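A: Start with what is drawn. The isopropoxy member reacts as `CC(C)O/[CH:1]=[CH:7]\[CH2:5][O:8][C:6]#[N:3]>>CC(C)O[C@@H:1]([CH:7]=[CH2:5])[N:3]=[C:6]=[O:8]`, and its isopropoxy oxygen sits directly on C1, the alkene carbon that gains the new bond to N3.

B: And the other member?

A: The cyanomethyl member starts from `N#CC/[CH:1]=[CH:7]\[CH2:5][O:8][C:6]#[N:3]`. The same chain carries a cyanomethyl group on C1, attached through one saturated carbon, and the rest is drawn alike. The varied group therefore sits on an atom that gains a bond.

B: Which bonds change as drawn?

A: N3-C1 forms and O8-C5 breaks, with six reacting atoms in a ring at the transition state. C7-C1 drops to a single bond, N3-C6 drops from a triple to a double bond, and C5-C7 and C6-O8 rise to double bonds.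

B: What would one expect from the structures alone?

A: One would expect the three-carbon fragment to carry a share of positive charge at the transition state. The forecaster reasoned that the oxygen on C1 should donate into that fragment and lower the energy of the arrangement. The forecaster judged that the cyanomethyl group would act through its saturated carbon as a mild inductive withdrawer and leave the barrier near that of the parent system or slightly above it. The forecaster concluded that the isopropoxy member would have the lower barrier. It also guessed the width of the gap. What follows is electronic energy at ωB97M-V/def2-TZVP on geometries from B3LYP-D3(BJ)/def2-SVP in the gas phase, with each barrier counted from the reactant at its lowest located minimum, wherever nothing else is named. Turning to the two barriers, the blind forecast that the isopropoxy member would have the lower barrier holds: the barrier in electronic energy above the reactant at its lowest located minimum at ωB97M-V/def2-TZVP//B3LYP-D3(BJ)/def2-SVP in the gas phase for the cyanomethyl member, 19.3 kcal/mol, is higher than that for the isopropoxy member, 13.1 kcal/mol. The blind forecast of 3.0 kcal/mol for the gap by which the isopropoxy member would lie below the other, both barriers taken in electronic energy above the reactant at its lowest located minimum at ωB97M-V/def2-TZVP//B3LYP-D3(BJ)/def2-SVP in the gas phase, came out 3.2 kcal/mol too small.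

B: Put the two members side by side.

A: Set directly against each other, the barrier in electronic energy above the reactant at its lowest located minimum at ωB97M-V/def2-TZVP//B3LYP-D3(BJ)/def2-SVP in the gas phase of the cyanomethyl member lies 6.2 kcal/mol above that of the isopropoxy member.

B: The varied group stands on C1. The bond to ask about is N3-C1.

A: N3-C1 at the transition state of the cyanomethyl member, 2.43 Å, is shorter than that bond at the transition state of the isopropoxy member, 2.71 Å. By bond order is meant the Wiberg bond order in the IAO basis, at B3LYP-D3(BJ)/def2-SVP. On that measure, the share of its change in bond order that N3-C1 has made at the transition state of the cyanomethyl member, 18%, is larger than that at the transition state of the isopropoxy member, 9%.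

B: And O8-C5, the bond that breaks?

A: The optimised structures show 2.71 Å for N3-C1 and 2.04 Å for O8-C5 at the transition state of the isopropoxy member, beside 2.43 Å for N3-C1 and 2.01 Å for O8-C5 at the transition state of the cyanomethyl member. The two members are about the same in the O8-C5 distance and the share of its change in bond order that O8-C5 has made, all at the transition state.

B: Within each member, how do the two bonds stand against each other?

A: At the transition state of the isopropoxy member, N3-C1 is less advanced than O8-C5, and O8-C5 is further along than N3-C1 at the transition state of the cyanomethyl member. On position along the path, the transition state is early in both members.

B: Where does each step end?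

A: The reaction energy in electronic energy between the reactant and the product, each at its lowest located minimum at ωB97M-V/def2-TZVP//B3LYP-D3(BJ)/def2-SVP in the gas phase for the isopropoxy member, -23.0 kcal/mol, is higher than that for the cyanomethyl member, -28.3 kcal/mol.

B: And at the level of the geometries?

A: There, the barrier in electronic energy above the reactant at its lowest located minimum at B3LYP-D3(BJ)/def2-SVP in the gas phase for the isopropoxy member, 9.3 kcal/mol, is lower than that for the cyanomethyl member, 15.6 kcal/mol.

B: Does the N3-C1 distance at the transition state go along with the barrier here?

A: In this pair the lower barrier in electronic energy above the reactant at its lowest located minimum at ωB97M-V/def2-TZVP//B3LYP-D3(BJ)/def2-SVP in the gas phase goes with the longer N3-C1 distance at the transition state.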